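The chain in `O=[N+]([O-])/[CH:2]=[CH:4]/[CH:8]=[CH2:6]` carries a nitro group on C2, and its other end, C6, is a methylene end. In `C[C:5](C(=O)C(F)(F)F)=[CH2:1]`, C5 holds a methyl group and a trifluoroacetyl group, while C1 is a methylene end. The reaction as drawn is `O=[N+]([O-])/[CH:2]=[CH:4]/[CH:8]=[CH2:6].C[C:5](C(=O)C(F)(F)F)=[CH2:1]>>C[C@:5]1(C(=O)C(F)(F)F)[C@H:2]([N+](=O)[O-])[CH:4]=[CH:8][CH2:6][CH2:1]1`.

As drawn, from left to right, this step is a Diels-Alder reaction.

Which bonds change? C6-C1 forms between the two methylene ends, and C2-C5 forms between the carbon with the nitro group and the carbon with the two other groups. A ring of six carbons closes in the product. In the same step C1-C5 drops to a single bond, C6-C8 drops to a single bond and C4-C2 drops to a single bond, while C8-C4 rises to a double bond.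

Where do the geometries come from? The saddle point and the minima on both sides were optimised at B3LYP-D3(BJ)/def2-SVP, and every other level here is a single point on those geometries. At the saddle point the reacting atoms form a ring of six atoms, and its shape is exo, with the trifluoroacetyl group as the reference group.

How high is this saddle point above the two molecules? Throughout, energies are given in electronic energy at B3LYP-D3(BJ)/def2-SVP in the gas phase and a barrier is counted from the separated molecules, unless something else is named. The step has a barrier of 9.1 kcal/mol above the separated molecules, in electronic energy at B3LYP-D3(BJ)/def2-SVP in the gas phase.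

What do the other levels make of the same saddle point? The first single point on these geometries yields a barrier of 7.8 kcal/mol above the separated molecules, in electronic energy at PBE0-D3(BJ)/def2-SVP//B3LYP-D3(BJ)/def2-SVP in the gas phase. The next one brings a barrier of 13.5 kcal/mol above the separated molecules, in electronic energy at ωB97X-D/def2-SVP//B3LYP-D3(BJ)/def2-SVP in the gas phase. Another basis set comes with a barrier of 14.7 kcal/mol above the separated molecules, in electronic energy at M06-2X/6-311+G(d,p)//B3LYP-D3(BJ)/def2-SVP in the gas phase. A third basis set belongs to the last level, with a barrier of 18.0 kcal/mol above the separated molecules, in electronic energy at ωB97M-V/def2-TZVP//B3LYP-D3(BJ)/def2-SVP in the gas phase.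

What energy separates the product from the two starting molecules? The step as a whole carries a reaction energy of -42.2 kcal/mol between the separate, relaxed molecules of the two sides, in electronic energy at B3LYP-D3(BJ)/def2-SVP in the gas phase. The first single point yields a reaction energy of -52.3 kcal/mol between the separate, relaxed molecules of the two sides, in electronic energy at PBE0-D3(BJ)/def2-SVP//B3LYP-D3(BJ)/def2-SVP in the gas phase. The next one brings a reaction energy of -50.6 kcal/mol between the separate, relaxed molecules of the two sides, in electronic energy at ωB97X-D/def2-SVP//B3LYP-D3(BJ)/def2-SVP in the gas phase. Another basis set comes with a reaction energy of -44.3 kcal/mol between the separate, relaxed molecules of the two sides, in electronic energy at M06-2X/6-311+G(d,p)//B3LYP-D3(BJ)/def2-SVP in the gas phase. The last level has a reaction energy of -43.6 kcal/mol between the separate, relaxed molecules of the two sides, in electronic energy at ωB97M-V/def2-TZVP//B3LYP-D3(BJ)/def2-SVP in the gas phase.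

How large is each shift of the barrier, and in which direction? First, set against B3LYP-D3(BJ)/def2-SVP, PBE0-D3(BJ)/def2-SVP//B3LYP-D3(BJ)/def2-SVP lowers the barrier, counted from the separated molecules, by 1.3 kcal/mol; both barriers are in electronic energy in the gas phase. Next, set against B3LYP-D3(BJ)/def2-SVP, ωB97X-D/def2-SVP//B3LYP-D3(BJ)/def2-SVP raises the barrier, counted from the separated molecules, by 4.4 kcal/mol; both barriers are in electronic energy in the gas phase. For the third single point, set against B3LYP-D3(BJ)/def2-SVP, M06-2X/6-311+G(d,p)//B3LYP-D3(BJ)/def2-SVP raises the barrier, counted from the separated molecules, by 5.6 kcal/mol; both barriers are in electronic energy in the gas phase. Finally, set against B3LYP-D3(BJ)/def2-SVP, ωB97M-V/def2-TZVP//B3LYP-D3(BJ)/def2-SVP raises the barrier, counted from the separated molecules, by 8.9 kcal/mol; both barriers are in electronic energy in the gas phase.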